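Start with what the forecaster could see, and what it could not. It had the two drawn molecules, the product, the bonds that change, and the method that the answer was to be given in. It had no energy, no distance and no bond order. You are in the same seat for the next few minutes.

What do the drawings tell you? Partner A is `C[CH:7]=[N+:5]=[N-:6]`, which bears N5, N6 and C7, and partner B is `[CH2:1]=[CH:2]C(N)=O`, which bears C1 and C2. In the first molecule a methyl group sits on C7, C7 is joined to N5, and N5 to the terminal nitrogen N6, with a formal positive charge on N5 and a formal negative charge on N6. In the second molecule C1 is a methylene end and C2 bears the amide group. The product is `C[C@H:7]1[CH2:1][C@@H:2](C(N)=O)[N:6]=[N:5]1`. It holds a ring of five atoms, in which the bond C7-C1 forms and the bond N6-C2 forms as well. C1-C2 drops to a single bond, and so does C7-N5.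

How did the reasoning go from there? The forecaster reasoned that C7 would act as the nucleophilic end of its molecule and C1 as the electrophilic end of the conjugated amide. It expected a narrow separation between the occupied frontier orbital of the diazo molecule and the empty one of the alkene, so the climb should be an easy one. The forecaster thought that the methyl group would push the occupied orbital up slightly, but that it would also get in the way at C7. For the geometry, the forecaster pictured both new bonds being made in one event, with unequal lengths at the saddle point. C7-C1 should be the shorter one, since the forecaster assumed that it carries the main interaction. N6-C2 should stay more stretched, because the forecaster judged nitrogen to be the weaker nucleophilic end and C2 to be steadied by the amide beside it. With such stretched contacts and a reaction that should release energy, the forecaster concluded that the saddle point would lie early.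

Now to the calculation, beginning with the geometry. The reacting atoms form a ring of five atoms at the saddle point, with the amide carbonyl group s-cis to the C1-C2 double bond, and the path runs in one stage. How long is the carbon-carbon contact there? The optimised structure has a C7-C1 distance of 2.17 Å at the transition state. On that contact, the forecast of 2.20 Å for C7-C1 came out 0.03 Å too long, which counts as a hit. For scale, the path ends with a C7-C1 distance of 1.54 Å at the product end of the path.

And the contact to nitrogen? Here you find an N6-C2 distance of 2.45 Å at the transition state. The forecast of 2.50 Å for N6-C2 came out 0.05 Å too long, which counts as a hit. In the finished ring the same pair of atoms stands at an N6-C2 distance of 1.49 Å at the product end of the path.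

Distances are one way to look at a bond; the electrons shared across it are another. A word on terms: by bond order is meant the Wiberg bond order in the IAO basis, by charge the IAO charge, at B3LYP-D3(BJ)/def2-SVP. Counted in this way, C7-C1 has made 37% of its change in bond order at the transition state, and N6-C2 has made 22% of its change in bond order. For the pair as a whole, the two forming bonds have made 29% of their change in bond order on average. Where on the path does that put the saddle point? The blind forecast that the transition state would be early holds: the transition state is early.

Does charge move between the two molecules on the way up? It does: partner A has given up 0.16 e of charge at the transition state, and partner B has taken up 0.16 e of charge at the transition state. The frontier orbitals can be asked about as well, and there the gap from the HOMO of partner A to the LUMO of partner B at B3LYP-D3(BJ)/def2-SVP, 4.7 eV, is smaller than the gap from the HOMO of partner B to the LUMO of partner A at B3LYP-D3(BJ)/def2-SVP, 5.7 eV.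

That leaves the energy, and you need the convention before the value: what follows is electronic energy at ωB97M-V/def2-TZVP on geometries from B3LYP-D3(BJ)/def2-SVP in the gas phase wherever nothing else is named, with each barrier counted from the complex of the two partners. How much is released over the whole step? The computed path has a reaction energy in electronic energy between the minima at the two ends of the path at ωB97M-V/def2-TZVP//B3LYP-D3(BJ)/def2-SVP in the gas phase that comes to -37.8 kcal/mol. How high is the climb? The saddle point stands for an 11.4 kcal/mol barrier in electronic energy above the complex of the two partners at ωB97M-V/def2-TZVP//B3LYP-D3(BJ)/def2-SVP in the gas phase. Regarding this height, the blind forecast of 12.5 kcal/mol for the barrier in electronic energy above the complex of the two partners at ωB97M-V/def2-TZVP//B3LYP-D3(BJ)/def2-SVP in the gas phase came out 1.1 kcal/mol too high, which counts as a hit.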